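Student: How high does the calculation put the barrier for this formyl shift onto the nitrile, and how did a forecast made from the drawings alone compare with it?

Let us begin with what the forecaster could see, and what not. It had the two drawn molecules, the product, the list of bonds that change, the method and the medium. It had no energy, no distance and no bond order from the calculation. To name the molecules, partner A is `C[C:4]#[N:7]`, which bears C4 and N7, and partner B is `O=[CH:5][NH:8]O`, which bears C5 and N8. The drawings show what has to happen. C4-N8 forms, N7-C5 forms, and N8-C5 breaks, all in the same step. The product is `C/C(=N/C=O)NO`, where the formyl carbon sits on the former nitrile nitrogen. At the saddle point the reacting atoms form a ring of four atoms.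

From there the forecaster reasoned that a four-atom ring would give poor overlap for the nitrile and the lone pair on N8. It reasoned that the amide bond to be broken would give up its stabilisation on the way up. A high barrier was therefore expected. The forecaster thought that the hydroxyl group next to N8 would make that nitrogen a better nucleophile, so that C4-N8 should be quite short at the saddle point. It expected N8-C5 to be clearly stretched there. The forecaster judged that making and breaking would both be about midway and that the product should not be much more stable than the reactants, so it expected a central transition state.

Now to the calculation, starting with the geometry. The optimised saddle point carries a single imaginary frequency of 611i cm-1. In it the new bond from the hydroxylamine nitrogen to the nitrile carbon appears as a C4-N8 distance of 1.80 Å at the transition state. On this distance, the forecast of 1.75 Å for C4-N8 was 0.05 Å too short, which counts as a hit. The old amide bond starts from an N8-C5 distance of 1.36 Å at the reactant end of the path, and the saddle point has an N8-C5 distance of 1.58 Å at the transition state. The forecast of 1.72 Å for N8-C5 was 0.14 Å too long, which counts as a hit. The other new bond shows an N7-C5 distance of 1.97 Å.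

Next comes the energy, and a convention is needed for it: unless something else is named, an energy here is an electronic energy at ωB97M-V/def2-TZVP on geometries from B3LYP-D3(BJ)/def2-SVP in the gas phase, and a barrier is counted from the complex of the two partners. Two other functionals were tried on the same structures. One of them yields a barrier in electronic energy above the complex of the two partners at B3LYP-D3(BJ)/def2-SVP in the gas phase that comes to 52.5 kcal/mol. The second yields a barrier in electronic energy above the complex of the two partners at M06-2X/def2-TZVP//B3LYP-D3(BJ)/def2-SVP in the gas phase that comes to 54.6 kcal/mol. The reference method arrives at a barrier in electronic energy above the complex of the two partners at ωB97M-V/def2-TZVP//B3LYP-D3(BJ)/def2-SVP in the gas phase that comes to 53.6 kcal/mol. For the height of the climb, the blind forecast of 50.0 kcal/mol for the barrier in electronic energy above the complex of the two partners at ωB97M-V/def2-TZVP//B3LYP-D3(BJ)/def2-SVP in the gas phase was 3.6 kcal/mol too low. Across the whole step the calculation finds a reaction energy in electronic energy between the minima at the two ends of the path at ωB97M-V/def2-TZVP//B3LYP-D3(BJ)/def2-SVP in the gas phase that comes to -5.1 kcal/mol.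

What remains is where the saddle point lies along the path. A word on the bookkeeping: the charges are IAO charges and the bond orders are of Wiberg's kind, in the IAO basis, at B3LYP-D3(BJ)/def2-SVP. Bond by bond, C4-N8 has made 35% of its change in bond order at the transition state, and N7-C5 has made 28% of its change in bond order. For the breaking bond, N8-C5 has made 38% of its change in bond order. On average the three forming and breaking bonds stand at 34% of their change in bond order. Regarding the place of the saddle point, the blind forecast that the transition state would be central does not hold: the saddle point is early.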